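Start with the groups on the reacting atoms, straight off the drawing: `O=[C:6]=[CH:3]Cl.CO[C:4](C)=[C:2]=O>>CO[C@@:4]1(C)[C:6](=O)[C@H:3](Cl)[C:2]1=O`. C3 carries a chlorine and a hydrogen. C4 carries a methoxy group and a methyl group. C6 and C2 each carry an oxygen, held by a double bond. The step drawn here, read from left to right, is a [2+2] cycloaddition of two ketenes to a cyclobutane-1,3-dione.

The molecule `O=[C:6]=[CH:3]Cl` is chloroketene. Its chain runs oxygen, C6, C3, with double bonds on both sides of C6, and C3 is the end carbon. The molecule `CO[C:4](C)=[C:2]=O` is a ketene as well, methoxy(methyl)ketene. Its chain runs oxygen, C2, C4, with double bonds on both sides of C2, and C4 is the end carbon. C3 holds a hydrogen and C4 holds none.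

Each molecule brings one carbon-carbon double bond to the reaction, with a central ketene carbon at one end and a substituted end carbon at the other. The pairing is crossed: the end carbon of each ketene bonds to the central carbon of the other. C3 meets C2, and the new bond C3-C2 forms. C4 meets C6, and the new bond C6-C4 forms. In the same step C3-C6 drops to a single bond, and C4-C2 drops to a single bond. Nothing breaks away from either molecule.

New in `CO[C@:4]1(C)[C:2](=O)[C@@H:3](Cl)[C:6]1=O` is a ring of four carbons, in the order C4, C6, C3, C2. Its two carbonyl groups sit on opposite corners, at C6 and C2. Between them, C3 bears the chlorine and the hydrogen on one side and C4 bears the methoxy and methyl groups on the other, and both are stereocentres as drawn.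

Both barriers are electronic energies in the gas phase, counted from the separated molecules, on geometries from B3LYP-D3(BJ)/def2-SVP. -6.1 kcal/mol: by so much this step's barrier moves from B3LYP/def2-SVP, 10.5 kcal/mol, to B3LYP-D3(BJ)/def2-SVP, 4.4 kcal/mol. Its class, 99 steps computed alike, has a median of -6.1 kcal/mol for that change, with eight of ten from -8.0 kcal/mol to -4.8 kcal/mol: this step lies inside that span. In eight of ten or more of these steps the class's median, added to the barrier at B3LYP/def2-SVP, gave the barrier at B3LYP-D3(BJ)/def2-SVP to within 1.9 kcal/mol: on a next step of the class computed alike allow for that much. On this step itself 10.5 kcal/mol with the median added gives 4.4 kcal/mol, 0.0 kcal/mol from the 4.4 kcal/mol at B3LYP-D3(BJ)/def2-SVP: within that allowance; without the median added the miss is 6.1 kcal/mol; this step is itself among the 99 steps counted.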